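`[F:3][C:4][F:2].CC[C:7]#[C:9]CC#N`

What does this step do to its labelled atoms, and what margin does the calculation leave for a further step of its class? Two fluorine atoms, F2 and F3, sit on C4 of the carbene `[F:3][C:4][F:2]`, and they are the only atoms bonded to C4. In the alkyne `CC[C:7]#[C:9]CC#N`, a triple bond joins C7 to C9. C7 bears an ethyl group; C9 bears a methylene group that carries the cyano group, which places the cyano carbon two bonds from C9. The two ends of the triple bond carry different groups, and neither end carries a hydrogen atom. The product is `CC[C:7]1=[C:9](CC#N)[C@:4]1([F:3])[F:2]`. The step drawn here, read from left to right, is an addition of a singlet carbene to an alkyne (a cyclopropene forms).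

On the product side, C4 is bonded to both C7 and C9: C4-C7 and C4-C9 are the new bonds, so two bonds form. C7-C9, triple in the alkyne, is drawn double in the product, and the third bond between these two atoms is gone. The cyclopropene ring holds three carbons, C4, C7 and C9. C4 has two neighbours in the carbene and four in the product.

A reaction energy is the difference between the separate, relaxed molecules of the two sides; the geometries come from B3LYP-D3(BJ)/def2-SVP and stay the same at both levels; the energies are electronic, in the gas phase. At B3LYP/def2-SVP this step's reaction energy is -54.3 kcal/mol; at B3LYP-D3(BJ)/def2-SVP it is -58.7 kcal/mol, a shift of -4.4 kcal/mol. Within the class, over 239 counted steps, the median shift is -4.7 kcal/mol, with eight of ten between -7.8 kcal/mol and -3.3 kcal/mol; this step is among those counted and lies inside that span. For a further step of this class, its reaction energy at B3LYP/def2-SVP less 4.7 kcal/mol stands for the one at B3LYP-D3(BJ)/def2-SVP, with a margin of 3.1 kcal/mol (how far the span above reaches from its median); such a margin covers the move from one level to the other and says nothing of the error left at the second. This step by the rule: -54.3 kcal/mol less 4.7 kcal/mol comes to -59.0 kcal/mol, against -58.7 kcal/mol at B3LYP-D3(BJ)/def2-SVP; the difference, 0.3 kcal/mol, is inside the margin. On the same geometries the more reliable ωB97M-V/def2-TZVP gives this step a reaction energy of -52.3 kcal/mol.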